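Question: for the addition of `O=[N+]([O-])c1ccc([C:8]#[N+:5][O-:3])cc1` to `CC/[CH:2]=[CH:7]/C=O` giving `CC[C@@H:2]1[O:3][N:5]=[C:8](c2ccc([N+](=O)[O-])cc2)[C@H:7]1C=O`, follow the reacting bonds along the computed path and state where the transition state lies and how high the barrier is.

Start with what the drawn structures show. In the nitrile oxide, C8 is bonded to a benzene ring that carries a nitro group at the position opposite to C8. C8 is triply bonded to N5, which bears a formal positive charge, and N5 is bonded to O3, which bears a formal negative charge. In the other partner, C2 and C7 are joined by a double bond of trans geometry. C2 carries an ethyl group and C7 carries the aldehyde group.

The product is a ring of five atoms made of C2, O3, N5, C8 and C7. Two bonds form: C8-C7 is a new bond from the nitrile oxide carbon to the carbon next to the aldehyde, and O3-C2 is a new bond from the oxide oxygen to the carbon that bears the ethyl group. In the drawn structures C8-N5 drops to a double bond and C7-C2 drops to a single bond. The aryl group stays on C8, the aldehyde on C7 and the ethyl group on C2. In the transition state the reacting atoms form a ring of five atoms, and the aldehyde's carbonyl group is s-trans to the reacting C7-C2 double bond.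

Three things are open. How many stages does the path have? Where on it does the transition state lie? How high is the barrier?

Two conventions are needed for what comes next: the bond orders are of Wiberg's kind, in the IAO basis, and the level is B3LYP-D3(BJ)/def2-SVP in the gas phase and the energies are given in electronic energy, unless something else is named; a barrier is counted from the complex of the two partners.

On the number of stages, the path has a single stage.

Now the walk from the reactant end. The things to look at near the start of the stretch are the two distances between the partners, carbon to carbon and oxygen to carbon, and the energy that belongs to them: 2% into the stretch of the path in which the bonds change, the electronic energy at B3LYP-D3(BJ)/def2-SVP in the gas phase stands at 8.4 kcal/mol above the complex of the two partners; C8-C7 is 2.64 Å long (bond order 0.04), O3-C2 is 2.53 Å long (0.06).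

Where does the top of the path lie? According to the calculation, the transition state comes at 39% of the stretch of the path in which the bonds change, and judged by how far the bond changes have come, the transition state is early.

The next thing to ask of each new bond is the place where its change reaches the midpoint. For the carbon-carbon bond, C8-C7 reaches half of its change at 54% of the stretch of the path in which the bonds change. For the oxygen-carbon bond, O3-C2 reaches half of its change at 56% of that stretch.

Beyond these places the ring is closing, and the same two distances, their bond orders and the sign of the energy are what to read: 76% into the stretch of the path in which the bonds change, the electronic energy at B3LYP-D3(BJ)/def2-SVP in the gas phase stands at 2.2 kcal/mol below the complex of the two partners; C8-C7 is 1.82 Å long (bond order 0.77), O3-C2 is 1.83 Å long (0.66).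

What remains is the height of the top. The path itself has a barrier of 14.9 kcal/mol in electronic energy above the complex of the two partners at B3LYP-D3(BJ)/def2-SVP in the gas phase. A single-point energy on the same geometries yields a barrier of 17.1 kcal/mol in electronic energy above the complex of the two partners at ωB97M-V/def2-TZVP//B3LYP-D3(BJ)/def2-SVP in the gas phase.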